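Read the drawing first and take nothing else on trust: `CC[C:2](=[O:5])/[CH:1]=[C:9](/C)[O:3][C:7](=O)c1cccnc1>>CC/[C:2]([O:5][C:7](=O)c1cccnc1)=[CH:1]/[C:9](C)=[O:3]`. On the left, C2 carries the ethyl group and a double bond to O5. C9 carries the methyl group and O3, and C1, with its one hydrogen, links C2 to C9. C7 is the ester carbonyl carbon, and it bears the pyridine ring. On the right, the acyl group stands on O5, and O3 is a ketone oxygen on C9. What has to change? O5-C7 forms and O3-C7 breaks, while C2-C1 rises to a double bond, C1-C9 drops to a single bond, C9-O3 rises to a double bond and O5-C2 drops to a single bond.

As drawn, from left to right, this step is a 1,5-shift of an acyl group between the two oxygens of an enol ester of a 1,3-dicarbonyl compound.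

What could be expected from the structures alone? The forecaster pictured O5 attacking C7 while O3 departs. The forecaster reasoned that the pyridine ring should make C7 somewhat more electrophilic. The forecaster argued that the attacking oxygen would carry no full charge, and that the closing ring would cost the conjugated chain something. From this it guessed a barrier for a gas-phase step without help from solvent. The forecaster reasoned that the larger alkyl group on the more substituted alkene carbon would give a slight stabilization. It expected the product to lie slightly below the reactant.

Before any figure, what exactly is being quoted? Energies are given in electronic energy at ωB97M-V/def2-TZVP//B3LYP-D3(BJ)/def2-SVP in the gas phase, unless something else is named, and a barrier is counted from the reactant at its lowest located minimum. How high is the saddle point, then? The calculation arrives at a barrier of 16.2 kcal/mol in electronic energy above the reactant at its lowest located minimum at ωB97M-V/def2-TZVP//B3LYP-D3(BJ)/def2-SVP in the gas phase. The blind forecast of 28.0 kcal/mol for the barrier in electronic energy above the reactant at its lowest located minimum at ωB97M-V/def2-TZVP//B3LYP-D3(BJ)/def2-SVP in the gas phase lies 11.8 kcal/mol over the calculated value.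

Is bare electronic energy the quantity to trust? Zero-point energy brings a barrier of 15.5 kcal/mol in electronic energy with zero-point energy above the reactant at its lowest located minimum at ωB97M-V/def2-TZVP//B3LYP-D3(BJ)/def2-SVP in the gas phase. Enthalpy brings a barrier of 15.2 kcal/mol in enthalpy above the reactant at its lowest located minimum at ωB97M-V/def2-TZVP//B3LYP-D3(BJ)/def2-SVP in the gas phase. The harmonic treatment of free energy yields a barrier of 16.3 kcal/mol in free energy (harmonic, 1 atm) above the reactant at its lowest located minimum at ωB97M-V/def2-TZVP//B3LYP-D3(BJ)/def2-SVP in the gas phase.

The soft vibrations deserve a check. The treatment after Grimme gives each vibration an entropy between that of a harmonic oscillator and that of a free rotor, closer to the rotor the softer the vibration, while zero-point energy and enthalpy stay harmonic. It yields a barrier of 16.0 kcal/mol in free energy (low modes after Grimme, 1 atm) above the reactant at its lowest located minimum at ωB97M-V/def2-TZVP//B3LYP-D3(BJ)/def2-SVP in the gas phase. And the standard state? The harmonic route then has a barrier of 16.3 kcal/mol in free energy (harmonic, 1 M) above the reactant at its lowest located minimum at ωB97M-V/def2-TZVP//B3LYP-D3(BJ)/def2-SVP in the gas phase, and the route after Grimme has a barrier of 16.0 kcal/mol in free energy (low modes after Grimme, 1 M) above the reactant at its lowest located minimum at ωB97M-V/def2-TZVP//B3LYP-D3(BJ)/def2-SVP in the gas phase.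

Does the figure hang on the method? On the geometries optimised at B3LYP-D3(BJ)/def2-SVP, the saddle point's and those of the minima on both sides, the barrier in electronic energy above the reactant at its lowest located minimum in the gas phase comes to 15.1 kcal/mol at B3LYP-D3(BJ)/def2-SVP, 14.4 kcal/mol at B3LYP-D3(BJ)/6-31G(d), 16.6 kcal/mol at ωB97X-D/6-311+G(d,p), 17.1 kcal/mol at ωB97X-D/def2-SVP and 16.2 kcal/mol at ωB97M-V/def2-TZVP. Taken one at a time, in electronic energy in the gas phase, the change from B3LYP-D3(BJ)/def2-SVP to B3LYP-D3(BJ)/6-31G(d)//B3LYP-D3(BJ)/def2-SVP moves the barrier, counted from the reactant at its lowest located minimum, by 0.7 kcal/mol, which counts as about the same. Next, in electronic energy in the gas phase, the change from B3LYP-D3(BJ)/def2-SVP to ωB97X-D/6-311+G(d,p)//B3LYP-D3(BJ)/def2-SVP raises the barrier, counted from the reactant at its lowest located minimum, by 1.5 kcal/mol. Then, in electronic energy in the gas phase, the change from B3LYP-D3(BJ)/def2-SVP to ωB97X-D/def2-SVP//B3LYP-D3(BJ)/def2-SVP raises the barrier, counted from the reactant at its lowest located minimum, by 2.0 kcal/mol.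

Does a surrounding continuum touch the barrier? Going from the gas phase to a conductor-like polarizable continuum model of acetonitrile at B3LYP-D3(BJ)/def2-SVP, in electronic energy, moves the barrier, counted from the reactant at its lowest located minimum, by 0.0 kcal/mol, which counts as about the same, and going from the gas phase to the SMD (solvation model based on density) continuum model of acetonitrile at B3LYP-D3(BJ)/def2-SVP, in electronic energy, moves the barrier, counted from the reactant at its lowest located minimum, by 0.3 kcal/mol, which counts as about the same. And the second solvent? Going from the gas phase to a conductor-like polarizable continuum model of toluene at B3LYP-D3(BJ)/def2-SVP, in electronic energy, moves the barrier, counted from the reactant at its lowest located minimum, by 0.0 kcal/mol, which counts as about the same, and going from the gas phase to the SMD (solvation model based on density) continuum model of toluene at B3LYP-D3(BJ)/def2-SVP, in electronic energy, moves the barrier, counted from the reactant at its lowest located minimum, by 0.1 kcal/mol, which counts as about the same.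

Where does the step lead? The path ends with a reaction energy of 0.4 kcal/mol in electronic energy between the minima at the two ends of the path at ωB97M-V/def2-TZVP//B3LYP-D3(BJ)/def2-SVP in the gas phase. The geometry method has a reaction energy of 0.5 kcal/mol in electronic energy between the minima at the two ends of the path at B3LYP-D3(BJ)/def2-SVP in the gas phase. The separated molecules show a reaction energy of 0.4 kcal/mol in electronic energy between the separate, relaxed molecules of the two sides at ωB97M-V/def2-TZVP//B3LYP-D3(BJ)/def2-SVP in the gas phase. The blind forecast of -0.5 kcal/mol for the reaction energy in electronic energy between the separate, relaxed molecules of the two sides at ωB97M-V/def2-TZVP//B3LYP-D3(BJ)/def2-SVP in the gas phase lies 0.9 kcal/mol under the calculated value and counts as a hit.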